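`Cl[C:2]1=[CH:5]C[CH:6]=[CH:7]1.N#C[C:3]#[CH:9]`

The ring of reacting atoms has six members: C5, C2, C7, C6, C3 and C9. Drawn out, the reaction is `Cl[C:2]1=[CH:5]C[CH:6]=[CH:7]1.N#C[C:3]#[CH:9]>>N#C[C:3]1=[CH:9][C@@H:5]2C[C@H:6]1[CH:7]=[C:2]2Cl`. One partner is a five-membered carbon ring with a chlorine on C2: C5-C2 and C7-C6 are its two double bonds, C2 and C7 are joined by a single bond, and a methylene carbon links C5 and C6 to close the ring. C5 and C6 are the ends of this diene, each with one hydrogen, and the chlorine sits on an inner carbon, right next to C5. The other partner is cyanoacetylene, with a triple bond between C3 and C9; C3 bears the cyano group and C9 a hydrogen. Two bonds form, C5-C9 and C6-C3, joining the two molecules at both ends of the diene. C5-C2 drops to a single bond, C7-C6 drops to a single bond, C2-C7 rises to a double bond, and C9-C3 drops to a double bond. The product has a new ring of six carbons, and C5 and C6 each bear three carbons and one hydrogen. We have computed 36 reactions of this reaction's class ourselves and counted them into a card (the numbers of one class's reactions, counted together); as drawn, each of them is a Diels-Alder reaction with an alkyne as the dienophile; they all pair cyanoacetylene or dicyanoacetylene with a cyclopentadiene or a furan that bears one group, or with a 1,3-butadiene that bears one or two groups; their size: 10 to 11 non-hydrogen atoms in all. Electronic energies throughout, at ωB97M-V/def2-TZVP//B3LYP-D3(BJ)/def2-SVP in the gas phase; barriers are measured from the separated molecules. The barriers on the card centre on a median of 17.5 kcal/mol and, for eight of ten, stay between 15.7 kcal/mol and 22.2 kcal/mol. The card's test on itself: each member is left out in turn and given the median of the others; the mean absolute error is 2.0 kcal/mol, and 64% of the estimates lie within two kcal/mol. For this reaction, left out of the count, the card says 17.5 kcal/mol. This reaction's calculated barrier is 16.3 kcal/mol. That lies inside the span of the card's middle eight tenths. The estimate missed by 1.2 kcal/mol, too high; that is smaller than the card's mean error of 2.0 kcal/mol. For the two forming bonds the card keeps two counts: one of the shorter and one of the longer in each reaction; at the saddle point, in eight of ten of the card's reactions the shorter forming bond (C5-C9 here) measures between 1.97 Å and 2.21 Å; the card's estimate is 2.07 Å, the calculated length 2.03 Å; in eight of ten of the card's reactions the longer forming bond (C6-C3 here) measures between 2.37 Å and 2.76 Å; the card's estimate is 2.50 Å, the calculated length 2.59 Å.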